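The question is how high the barrier of the step `FC(F)[CH2:3][OH:8].C/[CH:9]=[N:5]/C>>FC(F)[CH:3]=[O:8].C[CH2:9][NH:5]C` lies and what its transition state looks like. The forecaster pictured a neutral shuttle in which H8 would move as a proton and H3 as a hydride. As drawn, from left to right, this step is an uncatalysed transfer of two hydrogens from an alcohol to an imine. Partner A is `[OH:8][CH2:3]C(F)F`, which bears H8, C3, H3 and O8, and partner B is `C/[CH:9]=[N:5]/C`, which bears N5 and C9. In the drawing, C3 bears H3, O8 and the difluoromethyl group, while C9 and N5 each carry one methyl group. Neither side has a formal charge. H3-C9 and H8-N5 form, H3-C3 and O8-H8 break, C3-O8 rises to a double bond and C9-N5 drops to a single bond.

The forecaster reasoned that the two motions would be coupled. It thought that N5 would become a better partner for the hydride at C9 as it took up the proton. It argued that the loss of the proton from O8 should relieve the developing carbonyl at C3-O8. The forecaster expected partial positive character at C3 in the transition state. It concluded that the inductive withdrawal of the difluoromethyl group should make H3 less willing to leave. The fluorines would also destabilise the aldehyde product. The forecaster judged that both effects should push the barrier up. It expected the methyl group on N5 to help the proton transfer and the methyl group on C9 to hinder the approach of the hydride slightly.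

For the lengths, the forecaster expected O8-H8 to be only moderately stretched. It expected H3 to sit close to midway between C3 and C9, with H3-C9 still clearly long. The forecaster reasoned that a mildly endothermic step with both transfers partly developed should have a central transition state.

Now the calculation, beginning with the energies: the level is ωB97M-V/def2-TZVP//B3LYP-D3(BJ)/def2-SVP in the gas phase and the energies are given in electronic energy, unless something else is named; a barrier is counted from the separated molecules. The geometry functional alone offers a barrier in electronic energy above the separated molecules at B3LYP-D3(BJ)/def2-SVP in the gas phase that comes to 17.1 kcal/mol. The figure for the question asked is a barrier in electronic energy above the separated molecules at ωB97M-V/def2-TZVP//B3LYP-D3(BJ)/def2-SVP in the gas phase that comes to 28.2 kcal/mol. The blind forecast of 39.0 kcal/mol for the barrier in electronic energy above the separated molecules at ωB97M-V/def2-TZVP//B3LYP-D3(BJ)/def2-SVP in the gas phase was 10.8 kcal/mol too high. The step as a whole comes with a reaction energy in electronic energy between the separate, relaxed molecules of the two sides at ωB97M-V/def2-TZVP//B3LYP-D3(BJ)/def2-SVP in the gas phase that comes to 5.1 kcal/mol. Reaching the transition-state shapes has its price, and the electronic distortion energy of partner A at B3LYP-D3(BJ)/def2-SVP in the gas phase, 82.6 kcal/mol, is larger than that of partner B, 10.9 kcal/mol. Opposite this cost stands an electronic interaction energy of -76.5 kcal/mol between the two distorted partners at the transition state at B3LYP-D3(BJ)/def2-SVP in the gas phase.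

How many stages does the path have? The path has a single stage. The saddle point has a single imaginary frequency of 706i cm-1. Within that motion, of the stretching of the four forming and breaking bonds in the imaginary mode, H3-C9 makes up 38%, and of the stretching of the four forming and breaking bonds in the imaginary mode, O8-H8 makes up 35%.

The geometry of the saddle point comes next, one bond at a time. The bond that H3 makes to C9 shows an H3-C9 distance of 1.12 Å at the product end of the path and an H3-C9 distance of 1.55 Å at the transition state. The forecast of 1.42 Å for H3-C9 was 0.13 Å too short. The bond that H8 leaves at O8 shows an O8-H8 distance of 0.99 Å at the reactant end of the path and an O8-H8 distance of 1.52 Å at the transition state. The forecast of 1.12 Å for O8-H8 was 0.40 Å too short. The remaining two distances in the optimised structure are an H3-C3 distance of 1.26 Å and an H8-N5 distance of 1.09 Å.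

For the electronic side of the structure, the bond orders are of Wiberg's kind, in the IAO basis and the charges are IAO charges, at B3LYP-D3(BJ)/def2-SVP. Between the two molecules, partner A has taken up 0.12 e of charge at the transition state, and partner B has given up 0.12 e of charge at the transition state. At the same point, the bond order of H3-C9 at the transition state, 0.30, is smaller than that of H8-N5, 0.69, and the bond order of O8-H8 at the transition state, 0.19, is smaller than that of H3-C3, 0.60.

How far has each transfer come? For H3, H3-C3 stands at 36% of its change in bond order at the transition state, and H3-C9 stands at 33% of its change in bond order. H3-C3 and H3-C9 are about equally far along at the transition state. For H8, O8-H8 stands at 75% of its change in bond order at the transition state, and H8-N5 stands at 73% of its change in bond order. O8-H8 and H8-N5 are about equally far along at the transition state. Across the two transfers, O8-H8 is further along than H3-C3 at the transition state. Over the whole set, on average the four forming and breaking bonds stand at 55% of their change in bond order at the transition state. The measure of evenness is a synchronicity of 0.76 at the transition state. The blind forecast that the transition state would be central holds: the transition state is central.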